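The question: what does the transition state of `CC/[N:1]=[C:5](\c1cccnc1)[N:8](C)[C:9](C)=O>>CC[N:1](/[C:5](c1cccnc1)=[N:8]/C)[C:9](C)=O` look like, and what does it cost to reach it?

On seeing the structures, the forecaster pictured N1, C5, N8 and C9 as one cyclic arrangement at the transition state. N1 was thought to act as the nucleophile toward the carbonyl carbon C9, with N8 as the leaving nitrogen.

The step drawn here, read from left to right, is a 1,3-shift of an acyl group between the two nitrogens of an amidine.

In the reactant `CC/[N:1]=[C:5](\c1cccnc1)[N:8](C)[C:9](C)=O` the acetyl group stands on N8, which also bears a methyl group, and N1, which bears an ethyl group, is joined to C5 by a double bond. In the product `CC[N:1]([C:9](C)=O)/[C:5](=[N:8]/C)c1cccnc1` the acetyl group stands on N1 and the double bond joins C5 to N8. C5 carries a pyridyl ring on both sides. C9-N1 forms and C9-N8 breaks, while N8-C5 rises to a double bond and C5-N1 drops to a single bond.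

The forecaster judged the lone pair of N1 to be available for attack. It reasoned that N1 would have to bend toward C9 in a geometry poor for addition to a carbonyl. The forecaster expected a penalty from this cyclic path and from poor orbital alignment. It expected the closeness of the two nitrogens to soften that penalty, and it thought the tetrahedral character of C9 would do the same. The forecaster thought the pyridyl ring on C5 would help the breaking of C9-N8 slightly, but it expected the same ring to reduce the nucleophilicity of N1 slightly. The forecaster reasoned that reactant and product would differ only in which nitrogen carries the acyl group and which carries the double bond. It expected an overall step close to thermoneutral. The transition state should therefore lie roughly midway along the path, and it should be central. Both distances to C9 should stretch to a like degree, and the forming bond C9-N1 was expected to be marginally longer than the breaking bond C9-N8. The forecaster guessed a figure for the barrier and one for each distance.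

The calculation comes next, and the height of the climb is the opening question. What follows is electronic energy at ωB97M-V/def2-TZVP on geometries from B3LYP-D3(BJ)/def2-SVP in the gas phase wherever nothing else is named, with each barrier counted from the minimum at the reactant end of the path. With the saddle point and the minima on both sides kept as optimised at B3LYP-D3(BJ)/def2-SVP, the barrier in electronic energy above the minimum at the reactant end of the path in the gas phase comes to 29.8 kcal/mol at B3LYP-D3(BJ)/def2-SVP, 29.4 kcal/mol at B3LYP/6-31G(d), 32.3 kcal/mol at M06-2X/def2-TZVP, 29.7 kcal/mol at ωB97X-D/def2-TZVP and 31.0 kcal/mol at ωB97M-V/def2-TZVP. The blind forecast of 29.0 kcal/mol for the barrier in electronic energy above the minimum at the reactant end of the path at ωB97M-V/def2-TZVP//B3LYP-D3(BJ)/def2-SVP in the gas phase lies 2.0 kcal/mol under the calculated value and counts as a hit.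

For the step as a whole the calculation gives a reaction energy of -1.1 kcal/mol in electronic energy between the minima at the two ends of the path at ωB97M-V/def2-TZVP//B3LYP-D3(BJ)/def2-SVP in the gas phase. A continuum medium enters next. Going from the gas phase to the SMD (solvation model based on density) continuum model of acetonitrile at B3LYP-D3(BJ)/def2-SVP, in electronic energy, lowers the barrier, counted from the reactant at its lowest located minimum, by 1.9 kcal/mol. Going from the gas phase to the SMD (solvation model based on density) continuum model of toluene at B3LYP-D3(BJ)/def2-SVP, in electronic energy, lowers the barrier, counted from the reactant at its lowest located minimum, by 1.1 kcal/mol.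

Now the geometry of the saddle point, which has a single imaginary frequency of 268i cm-1. The new bond ends at a C9-N1 distance of 1.40 Å at the product end of the path, and the saddle point has a C9-N1 distance of 1.77 Å at the transition state. The forecast of 1.93 Å for C9-N1 is 0.16 Å longer than the calculated value. The old bond starts from a C9-N8 distance of 1.40 Å at the reactant end of the path, and the optimised saddle point has a C9-N8 distance of 1.68 Å at the transition state. The forecast of 1.87 Å for C9-N8 is 0.19 Å longer than the calculated value. C9-N8 at the transition state, 1.68 Å, is shorter than C9-N1, 1.77 Å. Of the stretching of the two forming and breaking bonds in the imaginary mode, C9-N1 makes up 63%.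

The electrons come next. The bond orders are of Wiberg's kind, in the IAO basis and the charges are IAO charges, at B3LYP-D3(BJ)/def2-SVP. The saddle point carries a bond order of 0.54 for C9-N1 at the transition state and a bond order of 0.63 for C9-N8. Within the amidine it carries a bond order of 1.39 for N8-C5 and a bond order of 1.43 for C5-N1. N1 has a charge of -0.32 e on N1 at the reactant end of the path, set beside a charge of -0.26 e on N1 at the transition state. N8 has a charge of -0.18 e on N8 at the reactant end of the path, set beside a charge of -0.22 e on N8 at the transition state. C9 has a charge of 0.43 e on C9 at the reactant end of the path, set beside a charge of 0.45 e on C9 at the transition state.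

How far has each bond come? C9-N1 has covered 47% of the way to its product bond order, and C9-N8 has covered 44% of the way to its product bond order. On average the two forming and breaking bonds stand at 46% of their change in bond order. At the transition state, C9-N1 and C9-N8 are about equally far along. The blind forecast that the transition state would be central holds: this is a central transition state.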